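I start where the forecaster started. It could see the two structures, the bonds that change, the level and the medium. It could see no number from the calculation. I want the same view, so I write the step down.

`CC(C)C[C:6](=O)[C@:7]1(C)[CH:5]=[CH:2][CH:3]=[CH:1]1>>CC(C)C[C:6](=O)[C@H:5]1[C:7](C)=[CH:1][CH:3]=[CH:2]1`

The step drawn here, read from left to right, is a [1,5]-sigmatropic shift of an acyl group around a cyclopentadiene ring.

I read the drawing before anything else. The ring has five carbons on both sides. On the left, C7 carries the methyl group and the acyl carbon C6. C5 is a ring neighbour of C7 and carries a hydrogen. On the right, C6 is bonded to C5, and C7 keeps its methyl group. C6 keeps its oxygen and its branched chain on both sides. The new bond is C6-C5. The bond lost is C6-C7. The ring's double bonds move as well. C7-C1 rises to a double bond, and so does C2-C3. C5-C2 drops to a single bond, and so does C3-C1. That is my map of the step.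

Here I follow the forecaster. The forecaster reasoned that the carbonyl carbon would be a good migrating group. The forecaster argued that its pi system could interact with the ring pi system in the transition state. The moving carbon would then never be left as a bare centre, the way a methyl group would be. The forecaster expected a barrier well below that of an alkyl shift and near that of a hydrogen shift. The forecaster judged that a more substituted diene should make the step mildly exothermic. The forecaster concluded that the transition state should be central. Both partial bonds should stand well beyond a normal single bond. The forecaster expected the breaking bond C6-C7 to be somewhat shorter than the forming bond C6-C5.

I turn to the calculation. The saddle point has a single imaginary frequency of 499i cm-1. I take the breaking bond and commit to it. It starts from a C6-C7 distance of 1.56 Å at the reactant end of the path. The next stop on this bond is a C6-C7 distance of 1.94 Å at the transition state. The forecast of 2.15 Å for C6-C7 is 0.21 Å longer than the calculated value.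

The forming bond comes next. The optimised saddle structure has a C6-C5 distance of 1.93 Å. The forecast of 2.25 Å for C6-C5 is 0.32 Å longer than the calculated value. C6-C5 at the transition state, 1.93 Å, and C6-C7, 1.94 Å, are about the same. The path ends with a C6-C5 distance of 1.54 Å at the product end of the path.

Lengths are done. I move to bond orders and charges, and I fix their meaning. Bond orders are Wiberg bond orders in the IAO basis and charges are IAO charges, at B3LYP-D3(BJ)/def2-SVP. The two bonds in play show C6-C5 with a bond order of 0.42 at the transition state and C6-C7 with a bond order of 0.41. What about the ring? On the side of the new double bonds I find C7-C1 with a bond order of 1.31 and C2-C3 with a bond order of 1.42. On the side of the new single bonds I find C5-C2 with a bond order of 1.35 and C3-C1 with a bond order of 1.44.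

Charges on the three carbons at the centre of the shift are my next check. The acyl carbon has a charge of 0.38 e on C6 at the reactant end of the path and a charge of 0.39 e on C6 at the transition state. The ring carbon it leaves has a charge of -0.02 e on C7 at the reactant end of the path and a charge of 0.01 e on C7 at the transition state. The ring carbon it reaches has a charge of -0.15 e on C5 at the reactant end of the path and a charge of -0.16 e on C5 at the transition state.

How far has each bond come? C6-C5 has made 44% of its change in bond order, and C6-C7 has made 55% of its change in bond order. On average the two forming and breaking bonds stand at 49% of their change in bond order. The blind forecast that the transition state would be central holds: the saddle point is central. Along the path the bonds change in one stage. Which motion carries the imaginary mode? Of the stretching of the two forming and breaking bonds in the imaginary mode, C6-C5 makes up 54%. Of the stretching of the two forming and breaking bonds in the imaginary mode, C6-C7 makes up 46%.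

One question is left: how high is the climb? Unless something else is named, an energy here is an electronic energy at ωB97M-V/def2-TZVP on geometries from B3LYP-D3(BJ)/def2-SVP in the gas phase, and a barrier is counted from the minimum at the reactant end of the path. The balance between the two ends is a -2.1 kcal/mol reaction energy in electronic energy between the minima at the two ends of the path at ωB97M-V/def2-TZVP//B3LYP-D3(BJ)/def2-SVP in the gas phase. The climb comes out as a barrier in electronic energy above the minimum at the reactant end of the path at ωB97M-V/def2-TZVP//B3LYP-D3(BJ)/def2-SVP in the gas phase that comes to 21.7 kcal/mol. The blind forecast of 21.0 kcal/mol for the barrier in electronic energy above the minimum at the reactant end of the path at ωB97M-V/def2-TZVP//B3LYP-D3(BJ)/def2-SVP in the gas phase lies 0.7 kcal/mol under the calculated value and counts as a hit.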